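`Fc1cccc([C@H:9]([F:8])[CH2:6][SiH3:3])c1>>Fc1cccc([CH:9]=[CH2:6])c1.[F:8][SiH3:3]`

`c1ccc([C@H:9]([F:8])[CH2:6][SiH3:3])nc1>>[F:8][SiH3:3].c1ccc([CH:9]=[CH2:6])nc1`

The two reactions drawn here belong to one class: read from left to right, each is a four-centre beta-elimination of a 2-substituted ethylsilane.

The single change between the two structures is the aromatic ring on C9: the 3-fluorophenyl member carries a benzene ring with a fluorine meta to the point of attachment, and the 2-pyridyl member carries a pyridine ring joined through the carbon next to its nitrogen. Each reactant has a two-carbon chain. C9 bears the ring, one hydrogen and the fluorine F8, and C6 is a methylene carbon bearing the silyl group, whose silicon is Si3. In both reactions Si3-F8 forms, Si3-C6 breaks, C9-F8 breaks, and C6-C9 rises to a double bond. The varied ring is bonded directly to C9, a reacting atom, and no bond of the ring itself changes as drawn. The ring fluorine of the 3-fluorophenyl member is a separate atom from F8 and stays in place. Each reaction gives two products. One is fluorosilane, with F8 on Si3. The other is an alkene in which C9 and C6 form a vinyl group on the ring: a fluorinated styrene from the 3-fluorophenyl member, and a vinylpyridine from the 2-pyridyl member.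

Both kinds of energy are computed on one set of geometries, optimised at B3LYP-D3(BJ)/def2-SVP, with the harmonic frequencies from there; which barrier is the lower is said only for gaps over 1.0 kcal/mol; both members' barriers are counted from the reactant at its lowest located minimum; the level and the medium stay the same throughout: B3LYP-D3(BJ)/def2-SVP, in the gas phase; 298.15 K and 1 atm, ideal gas, are the conditions of the free energies. The 3-fluorophenyl member comes to a barrier of 32.0 kcal/mol in electronic energy, the 2-pyridyl member to one of 34.8 kcal/mol: the 3-fluorophenyl member has the lower barrier, by 2.8 kcal/mol. The 3-fluorophenyl member's barrier stands at 30.7 kcal/mol and the 2-pyridyl member's at 32.8 kcal/mol in free energy; the gap is 2.1 kcal/mol, and the lower barrier is the 3-fluorophenyl member's. From electronic energy to free energy the 3-fluorophenyl member's barrier moves by -1.3 kcal/mol and the 2-pyridyl member's by -2.0 kcal/mol; the gap between the two, counted as the 2-pyridyl member's barrier less the 3-fluorophenyl member's, changes from +2.8 kcal/mol to +2.1 kcal/mol, by 0.7 kcal/mol. Over 187 counted pairs, made of 146 reactions of this class, by size, the median move is 1.3 kcal/mol for a barrier and 0.6 kcal/mol for a gap, and eight gaps of ten move by 1.2 kcal/mol or less; where the gap is called in electronic energy, in 154 pairs, the order holds in free energy in 138, turns in none and is too close to call in 16; this pair is one of those counted. Where a further pair of the class comes in, carry the gap over from electronic energy to free energy unchanged and allow 1.2 kcal/mol, which covers eight cases of ten; the barriers themselves move at least twice as far: 1.3 kcal/mol in the median against 0.6 kcal/mol; none of these numbers says how accurate the harmonic treatment is. The gap of this pair moves by 0.7 kcal/mol, which lies within the 1.2 kcal/mol that covers eight cases of ten; the order of the two holds, with the 3-fluorophenyl member the lower in electronic energy as in free energy.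

How often such an estimate holds was counted on some computed cases of the class; for further cases it may hold less often.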